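Exam question: trace the step below from the reactant end of its path to the product end, and state where the transition state lies and how the bonds change in sequence: `CC(=O)Oc1cc[c:5](-[c:9]2[n:8][o:2][c:3](=O)[o:6]2)o1>>CC(=O)Oc1cc[c:5]([N:8]=[C:9]=[O:6])o1.O=[C:3]=[O:2]`.

At the reactant end stands `CC(=O)Oc1cc[c:5](-[c:9]2[n:8][o:2][c:3](=O)[o:6]2)o1`. It holds two five-membered rings, joined by C5-C9. One is a furan ring: C5 is one of the two carbons next to the ring oxygen, and the other such carbon carries an acetoxy group. The second ring runs through C9, N8, O2, C3 and O6 and closes back on C9, and C3 also carries a carbonyl oxygen outside the ring.

One product carries N8 on C5, with N8, C9 and O6 in a chain of double bonds. The other product, carbon dioxide, is made of C3, O2 and the carbonyl oxygen. The furan ring and the acetoxy group are drawn alike on both sides. So C5-N8 forms, while C5-C9, N8-O2 and C3-O6 break. C9-O6 rises to a double bond, and so does O2-C3. Read atom by atom, C5 exchanges C9 for N8, C9 keeps N8 and O6, and C3 keeps O2 and gives up O6.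

The step drawn here, read from left to right, is a loss of carbon dioxide from a dioxazolone to an isocyanate (the Lossen type).

Throughout, unless the sentence names something else, read every energy as electronic energy at B3LYP-D3(BJ)/def2-SVP in the gas phase and every barrier as measured from the minimum at the reactant end of the path. Here bond orders are Wiberg bond orders in the IAO basis and charges are IAO charges.

The ring bonds to look at now are N8-O2 and C3-O6, with C5-N8 and C5-C9 beside them. 24% of the way along the stretch of the path in which the bonds change, the electronic energy at B3LYP-D3(BJ)/def2-SVP in the gas phase lies 37.1 kcal/mol above the minimum at the reactant end of the path; C5-N8 measures 2.14 Å (bond order 0.15), C5-C9 measures 1.48 Å (0.93), N8-O2 measures 1.85 Å (0.50), C3-O6 measures 1.87 Å (0.40).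

Where does the transition state lie? The transition state lies at 30% of the stretch of the path in which the bonds change.

How high does it stand? The calculation finds a 38.6 kcal/mol barrier above the minimum at the reactant end of the path, in electronic energy at B3LYP-D3(BJ)/def2-SVP in the gas phase. Right beside it stands a 42.3 kcal/mol barrier above the minimum at the reactant end of the path, in electronic energy at ωB97M-V/def2-TZVP//B3LYP-D3(BJ)/def2-SVP in the gas phase.

How far have the bonds changed at that point? The four forming and breaking bonds have made 43% of their change in bond order at the transition state, on average: by that measure (under 40% early, over 60% late) it is central; where it lies on the way, in per cent of the stretch, is another measure.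

Do the bonds change together or one after the other? Along the path C3-O6 and N8-O2 change together. Along the path C5-N8 lags behind C3-O6, and along the path C5-C9 lags behind C5-N8. Along the path the bonds change in one stage.

The atoms to look at now are C5, N8 and C9, where the exchange at C5 takes place. 74% of the way along the stretch of the path in which the bonds change, the electronic energy at B3LYP-D3(BJ)/def2-SVP in the gas phase lies 0.7 kcal/mol above the minimum at the reactant end of the path; C5-N8 measures 1.47 Å (bond order 0.87), C5-C9 measures 1.70 Å (0.40), N8-O2 measures 2.59 Å (0.00), C3-O6 measures 2.44 Å (0.02). At 74% of that stretch the path is not yet at its end: the energy there lies 46.9 kcal/mol above the minimum at the product end of the path. The calculation gives a reaction energy of -46.2 kcal/mol between the minima at the two ends of the path, in electronic energy at B3LYP-D3(BJ)/def2-SVP in the gas phase.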